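The 4-acetylphenyl member is `CC(=O)c1ccc([C@H:1]2[CH:5]=[CH:7][CH2:3][O:4][S@@:6]2=O)cc1>>CC(=O)c1ccc(/[CH:1]=[CH:5]/[CH:7]=[CH2:3])cc1.O=[S:6]=[O:4]`, and the methyl member is `C[C@@H:1]1[CH:5]=[CH:7][CH2:3][O:4][S@:6]1=O>>C/[CH:1]=[CH:5]/[CH:7]=[CH2:3].O=[S:6]=[O:4]`.

The pair shown is made of two reactions of a single class: from left to right as drawn, a retro-hetero-Diels-Alder loss of sulfur dioxide from a sultine to a diene each time.

The single change between the two structures is the group on C1: a 4-acetylphenyl group in the 4-acetylphenyl member, a methyl group in the methyl member. On the left-hand side of each reaction stands one molecule, a six-membered ring in which C1 is bonded to S6 and C5, C5 is double-bonded to C7, C7 is bonded to C3, C3 to O4, and O4 to S6, which also carries a doubly bonded oxygen. On the right-hand side stand two molecules: an open-chain diene running C1, C5, C7, C3, and sulfur dioxide, made up of S6, O4 and that second oxygen. Two bonds of the ring are broken on that side: C1-S6 and C3-O4. No pair of atoms unbonded on the left-hand side is bonded on the right-hand side. Among the remaining ring bonds, C5-C7 drops to a single bond, while C1-C5, C7-C3 and O4-S6 each rise to a double bond. The changed group is attached directly to C1, an atom whose bonds change: on the left-hand side C1 carries the group, S6 and C5; on the right-hand side C1 carries the group and stands at the end of the diene, double-bonded to C5. In the 4-acetylphenyl member a benzene ring is attached to C1, and the acetyl group lies further off, at the ring position opposite that attachment.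

The structures of reactants and products were optimised once, at B3LYP-D3(BJ)/def2-SVP, and both levels use them; lower means more negative or less positive, and a lower member is named only where the two differ by more than 1.0 kcal/mol; only the level changes; the reaction energies stay electronic and in the gas phase; both reaction energies are defined alike: the difference between the separate, relaxed molecules of the two sides, with the left-hand side subtracted. At B3LYP/def2-SVP the reaction energy of the 4-acetylphenyl member is 1.8 kcal/mol and that of the methyl member 6.4 kcal/mol; the two differ by 4.6 kcal/mol, with the 4-acetylphenyl member the lower. The 4-acetylphenyl member's reaction energy at B3LYP-D3(BJ)/def2-SVP amounts to 10.9 kcal/mol, the methyl member's to 14.0 kcal/mol, so that the 4-acetylphenyl member lies 3.1 kcal/mol lower. The difference, the methyl member's reaction energy less the 4-acetylphenyl member's, is itself a reaction energy: that of a formal exchange, the methyl member's reaction run forwards and the 4-acetylphenyl member's run backwards. Between B3LYP/def2-SVP and B3LYP-D3(BJ)/def2-SVP the shifts in reaction energy are +9.1 kcal/mol for the 4-acetylphenyl member, +7.6 kcal/mol for the methyl member; the difference reads +4.6 kcal/mol at B3LYP/def2-SVP and +3.1 kcal/mol at B3LYP-D3(BJ)/def2-SVP and so changes by 1.5 kcal/mol. Within the class (240 counted pairs from 221 reactions), signs aside, the median is 7.8 kcal/mol for a reaction energy's shift and 0.2 kcal/mol for a difference's change, and 0.8 kcal/mol bounds the change in eight pairs out of ten; a lower member is named at B3LYP/def2-SVP in 129 pairs; at B3LYP-D3(BJ)/def2-SVP that member stays lower in 121, gives way in none, and the call is too close in 8; that count includes this pair. Given a further pair from this class, the difference at B3LYP/def2-SVP is kept as the estimate at B3LYP-D3(BJ)/def2-SVP, with 0.8 kcal/mol either way covering eight cases out of ten; the lower member stays the lower in 121 of 129 pairs that can be ranked; for a single reaction energy the median shift is 7.8 kcal/mol, two times the difference's 0.2 kcal/mol or more; agreement between the two settings is counted; the accuracy of either level is a separate matter. This pair: a change of 1.5 kcal/mol in the difference, outside the 0.8 kcal/mol that covers eight pairs in ten; the ranking is the same both times: the 4-acetylphenyl member lies lower at B3LYP/def2-SVP and at B3LYP-D3(BJ)/def2-SVP.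

How often such an estimate holds was counted on some computed cases of the class; for further cases it may hold less often.

The def2-SVP basis is too small for the bonds of oxidised sulfur. The reaction energies are better taken from ωB97M-V/def2-TZVP, which on the same geometries gives +6.0 kcal/mol for the 4-acetylphenyl member and +7.9 kcal/mol for the methyl member.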